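The bonds to be made and broken carry atom labels in the reaction `C[S@@+:5]([CH-:3]c1ccoc1)[CH:7]1CCC[CH2:8]1>>C[S:5][CH2:3]c1ccoc1.C1C[CH:7]=[CH:8]C1`: H8-C3 forms, while H8-C8 and C7-S5 break. The step drawn here, read from left to right, is an alpha',beta elimination of a free sulfonium ylide over five centres, the ylide carbon taking the beta hydrogen, giving an alkene and a sulfide. The reactant `C[S@@+:5]([CH-:3]c1ccoc1)[CH:7]1CCC[CH2:8]1` is one molecule with two formal charges on adjacent atoms, plus on S5 and minus on C3. S5 is drawn as a stereocentre. The furan ring on C3 is joined through a ring carbon that has no bond to the ring oxygen. The saturated ring of the reactant is a cyclopentyl group of five carbons. C7 is the ring carbon attached to S5, and C8 is its ring neighbour, a methylene carbon that holds H8 and one further hydrogen. The atoms C3, S5, C7, C8 and H8 make up a chain in the reactant, with C3 at one end and H8 at the other. The product side consists of two neutral molecules. In the sulfide `C[S:5][CH2:3]c1ccoc1`, C3 is a methylene carbon with the former H8 as one of its two hydrogens, and S5 bears no formal charge and is no stereocentre. The alkene `[CH:8]1=[CH:7]CCC1` is cyclopentene, in which C8-C7 rises to a double bond and C7 and C8 each hold one hydrogen. Everything here is at B3LYP-D3(BJ)/def2-SVP in the gas phase, the geometries and harmonic frequencies too; in this class one molecule becomes two; a reaction energy here is the product side's energy less the reactant side's, taken between the separate, relaxed molecules of the two sides; the free energies refer to 298.15 K and to ideal gases at 1 atm each; by the entropy term is meant minus the temperature times the step's change of entropy: plus where entropy falls, minus where it rises. The correction of this step is -14.1 kcal/mol: its reaction energy is -24.6 kcal/mol in electronic energy and -38.7 kcal/mol in free energy. -12.8 kcal/mol is the entropy term by itself: splitting one molecule into two trades vibration for translation and rotation; what is left of the correction, -1.3 kcal/mol, is zero-point energy and thermal enthalpy. Leaving the class aside and counting all 8,900 computed steps in which one molecule becomes two, none larger than 27 non-hydrogen atoms, the corrections have their median at -15.2 kcal/mol; -17.1 kcal/mol to -13.4 kcal/mol holds four in five; for a similar step of a class not counted here the rule by the count of molecules says: take 15.2 kcal/mol off its electronic reaction energy; margin 1.9 kcal/mol. The margin is too narrow for some kinds of splitting, though, which take off about 18 kcal/mol. In this class by itself 62 steps are counted: a median correction of -13.0 kcal/mol, with four in five from -13.9 kcal/mol to -12.0 kcal/mol; this step's own correction lies under that range. To estimate the reaction energy in free energy of a further step of this class, take 13.0 kcal/mol off its electronic reaction energy and allow a margin of 1.0 kcal/mol, the greatest distance from the median inside that range; at least four in five of the counted steps lie within it; what the margin covers is the correction's spread, not the error of a reaction energy. The rule by the count of molecules, worked on this step, gives -39.8 kcal/mol where the calculation has -38.7 kcal/mol: 1.1 kcal/mol apart, inside that rule's margin of 1.9 kcal/mol. Worked with the class's median, -24.6 kcal/mol less 13.0 kcal/mol comes to -37.6 kcal/mol, which lies 1.1 kcal/mol from the computed -38.7 kcal/mol, outside the class's margin of 1.0 kcal/mol; of the two rules neither lands nearer.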